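Study notes on one step, starting at the reactant end of the path. No bond has started to change here, so everything I need stands in the drawing. On the left stands `O=C1CC[N+:2](=[CH2:5])[N-:4]1`: a ring that holds a carbonyl group, two methylene groups and the neighbouring nitrogens N2 and N4. N2 carries the formal plus charge and a double bond out of the ring to the methylene carbon C5. N4 carries the formal minus charge and is bonded to the carbonyl carbon. The partner is `c1coc([C:1]#[CH:6])n1`: a terminal alkyne, with C6 as the end carbon bearing hydrogen and C1 as the inner carbon. C1 also carries the oxazole ring. The right side of the drawing is `O=C1CC[N:2]2[CH2:5][C:1](c3ncco3)=[CH:6][N:4]12`.

The step drawn here, read from left to right, is a 1,3-dipolar cycloaddition of an azomethine imine to an alkyne.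

Read the two sides against each other and two bonds form: C5-C1 and N4-C6. C5-N2 is double on the left and single on the right. C1-C6 is triple on the left and double on the right. N2, C5, C1, C6 and N4 now make up a new ring, which shares N2 and N4 with the old one. The formal charges on N2 and N4 are gone on the right. C1 still carries the oxazole ring and C6 still carries its hydrogen.

What I want from the path are its energies and its distances. Energies are given in electronic energy at B3LYP-D3(BJ)/def2-SVP in the gas phase and a barrier is counted from the complex of the two partners, unless something else is named. Charges are IAO charges and bond orders are Wiberg bond orders in the IAO basis.

The atoms to watch are C5 with C1 and N4 with C6: the point at 1% of the stretch of the path in which the bonds change has an electronic energy at B3LYP-D3(BJ)/def2-SVP in the gas phase of 6.4 kcal/mol above the complex of the two partners, with 2.77 Å for C5-C1 (bond order 0.05), 2.54 Å for N4-C6 (0.07). The path has a single stage.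

Where does the transition state lie? The transition state is reached at 39% of the stretch of the path in which the bonds change. How high is it? The climb comes out as a 12.2 kcal/mol barrier above the complex of the two partners, in electronic energy at B3LYP-D3(BJ)/def2-SVP in the gas phase. Beside it stands a 13.9 kcal/mol barrier above the complex of the two partners, in electronic energy at ωB97M-V/def2-TZVP//B3LYP-D3(BJ)/def2-SVP in the gas phase.

How far have the bond changes come at that point? Judged by how far the bond changes have come at the transition state, 27% on average (under 40% early, over 60% late), the transition state is early; the per cent of the stretch says where it lies on the way, which is another measure. What lengths and bond orders do C5-C1 and N4-C6 have there? The point at 39% of the stretch of the path in which the bonds change has an electronic energy at B3LYP-D3(BJ)/def2-SVP in the gas phase of 12.2 kcal/mol above the complex of the two partners, with 2.26 Å for C5-C1 (bond order 0.29), 2.19 Å for N4-C6 (0.29).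

Now C5-C1 and N4-C6 on the other side of the top: the point at 75% of that stretch has an energy of -12.2 kcal/mol, with 1.75 Å for C5-C1 (bond order 0.83), 1.79 Å for N4-C6 (0.78). At 75% of that stretch the path is not yet at its end: the energy there lies 44.4 kcal/mol above the minimum at the product end of the path. For the whole step, the calculation finds a -56.6 kcal/mol reaction energy between the minima at the two ends of the path, in electronic energy at B3LYP-D3(BJ)/def2-SVP in the gas phase.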